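Exam question: in the step `C/[N:5]=[CH:1]/[CH:7]=[CH:9]\[O:2][C:4](=O)C1CCCC1>>C[N:5](/[CH:1]=[CH:7]\[CH:9]=[O:2])[C:4](=O)C1CCCC1`, which bonds are made and broken, what sits at the reacting atoms, and what margin belongs on a further step of its class?

N5-C4 has to be made and O2-C4 has to be broken. As drawn, from left to right, this step is a 1,5-shift of an acyl group from oxygen to nitrogen. The reactant is an enol ester joined to an imine: N5 carries a methyl group and is double-bonded to C1, C1 is singly bonded to C7, C7 is double-bonded to C9, and C9 is singly bonded to O2. O2 is the singly bonded oxygen of the ester, and its partner C4 is the acyl carbon, which carries a carbonyl oxygen and a cyclopentyl ring of five carbons. C1, C7 and C9 each carry one hydrogen. The product is an amide at one end and an aldehyde at the other: N5 is bonded to three carbons, namely the methyl carbon, C1 and C4, and O2 is the aldehyde oxygen on C9. Along the chain from N5 to O2 the drawn double bonds change places: N5-C1 drops to a single bond, C1-C7 rises to a double bond, C7-C9 drops to a single bond, and C9-O2 rises to a double bond.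

Each reaction energy is taken between the reactant and the product, each at its lowest located minimum; only the level of the energy changes: the geometries are those of B3LYP-D3(BJ)/def2-SVP; electronic energies in the gas phase are used throughout. At B3LYP-D3(BJ)/def2-SVP this step's reaction energy is -7.8 kcal/mol; at B3LYP-D3(BJ)/def2-TZVP it is -5.7 kcal/mol; that is a shift of +2.1 kcal/mol. Among the 156 steps counted for this class, the median shift is +1.5 kcal/mol and eight of ten fall between +0.6 kcal/mol and +2.4 kcal/mol; among those counted, this step lies inside that span. On a further step of the class, add 1.5 kcal/mol to the value at B3LYP-D3(BJ)/def2-SVP, and the result estimates its reaction energy at B3LYP-D3(BJ)/def2-TZVP, give or take 0.9 kcal/mol, as far as that span reaches from the median; what the margin covers is the shift's spread among the counted steps, not the error of either level. Worked on this step, -7.8 kcal/mol plus 1.5 kcal/mol makes -6.3 kcal/mol, where B3LYP-D3(BJ)/def2-TZVP gives -5.7 kcal/mol; 0.6 kcal/mol apart, inside the margin.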